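How far have the two new ring bonds come by the time this step crosses its saddle point?

The reaction as drawn: `CC(=O)[C:2]#[N+:7][S-:8].CN(c1ccccc1)[C:4]#[N:5]>>CC(=O)[c:2]1[n:7][s:8][c:4](N(C)c2ccccc2)[n:5]1`.

The step drawn here, read from left to right, is a 1,3-dipolar cycloaddition of a nitrile sulfide to a cyano group.

Partner A is `CC(=O)[C:2]#[N+:7][S-:8]`, which bears C2, N7 and S8, and partner B is `CN([C:4]#[N:5])c1ccccc1`, which bears C4 and N5.

Reading the structures: in partner A, C2 is triply bonded to N7, N7 carries the formal plus charge and is bonded to S8, and S8 carries the formal minus charge. An acetyl group sits on C2. In partner B, C4 is triply bonded to N5, and C4 also bears a nitrogen with a methyl and a phenyl group. The product holds a five-membered ring. Going round it from C2, the atoms are N7, S8, C4 and N5, and then C2 again. Two bonds have to form, C2-N5 and S8-C4. The acetyl group stays on C2, and the nitrogen with its methyl and phenyl stays on C4.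

Open questions: do the bonds change in one stage or in more? How long are the new bonds at the saddle point, and how much of their change is done there? Which partner hands over electrons? How high is the climb, and where does the step end?

Stages: along the path the bonds change in one stage. The optimised saddle point has a single imaginary frequency of 320i cm-1, and its geometry has lengths of 2.04 Å for C2-N5 and 2.79 Å for S8-C4 at the transition state. For scale, the finished ring has C2-N5 at 1.37 Å at the product end of the path and S8-C4 at 1.77 Å.

By bond order is meant the Wiberg bond order in the IAO basis, by charge the IAO charge, at B3LYP-D3(BJ)/def2-SVP. On that scale, the bond order of S8-C4 at the transition state, 0.19, is smaller than that of C2-N5, 0.31. The two triple bonds of the partners stand at a C2-N7 bond order of 2.15 at the transition state and an N5-C4 bond order of 2.48. How much of the change is done? C2-N5 has covered 25% of the way to its product bond order, and S8-C4 has covered 17% of the way to its product bond order. Over both bonds, on average the two forming bonds stand at 21% of their change in bond order. This is an early transition state.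

Which partner hands over electrons? Partner B has given up 0.03 e of charge at the transition state, and partner A has taken up 0.03 e of charge at the transition state.

Now the climb to this saddle point. The setting, unless another is named: free energy (harmonic, 1 atm), ωB97M-V/def2-TZVP//B3LYP-D3(BJ)/def2-SVP, the gas phase, with a barrier measured from the separated molecules. In the calculation, one set of structures, the saddle point and the minima on both sides as optimised at B3LYP-D3(BJ)/def2-SVP, gives a barrier in free energy (harmonic, 1 atm) above the separated molecules in the gas phase of 16.6 kcal/mol at B3LYP-D3(BJ)/def2-SVP, 17.3 kcal/mol at B3LYP-D3(BJ)/6-31G(d), 20.3 kcal/mol at B3LYP-D3(BJ)/def2-TZVP, 19.4 kcal/mol at PBE0-D3(BJ)/def2-TZVP and 21.0 kcal/mol at ωB97M-V/def2-TZVP.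

And where does the step end? The step closes with a reaction energy of -49.0 kcal/mol at ωB97M-V/def2-TZVP//B3LYP-D3(BJ)/def2-SVP in the gas phase, in free energy (harmonic, 1 atm), between the separate, relaxed molecules of the two sides.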